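On seeing `[H]/N=[C:1](/C)[O:4][C:8](=C)[O:9]C` and the two products `[H]/N=[C:1](\C)[O:9]C` and `C=[C:8]=[O:4]`, the forecaster thought of a four-centre fragmentation. The drawn structures show what has to change. In the reactant O4 joins C1 and C8, and O9 carries a methyl group and sits on C8. In the products O9 is bonded to C1, and O4 remains on C8 as the oxygen of the second product. So C1-O9 forms, while C1-O4 breaks and C8-O9 breaks. The reacting atoms C1, O4, C8 and O9 form a ring of four atoms at the transition state.

The forecaster reasoned that a ring this small would make the barrier costly. It thought that two features should take something off that cost. The forecaster argued that C1 could accept a lone pair of O9 in the manner of an addition, with the nitrogen expected to take up charge. The forecaster pictured O9 attacking with a lone pair and not with a bonding pair, which it thought would ease the step.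

On the geometry, the forecaster expected C1 to become somewhat tetrahedral under the attack of O9. The forecaster reasoned that C8 could turn acylium-like, supported by O4 and the terminal methylene group, so that C8-O9 should be strongly stretched. The forecaster thought that C1 could keep both oxygens for a time, so that C1-O4 should be the less broken of the two. The forecaster judged that the product side would cost energy and that C8-O9 would be considerably cleaved, and it concluded that the transition state would lie late.

The RGD1 data set gives the saddle point and the energies: electronic energies at B3LYP-D3/TZVP in the gas phase, each side as the set optimised it, each molecule on its own. Ours, on the set's geometries, are the bond orders (Wiberg, IAO basis) and the IAO charges, at B3LYP-D3(BJ)/def2-SVP. The set assigned the saddle point to this reaction with a trained classifier, and it reports no path followed from it at a DFT level.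

The geometry of the four-membered ring comes before the energies. The optimised saddle point has C1-O4 at 2.15 Å at the transition state. On this bond: the forecast of 1.65 Å for C1-O4 is 0.50 Å shorter than the calculated value. The other breaking bond appears with C8-O9 at 1.52 Å. The forecast of 1.95 Å for C8-O9 is 0.43 Å longer than the calculated value. Set side by side, C1-O4 at the transition state, 2.15 Å, is longer than C8-O9, 1.52 Å. The new bond shows up as C1-O9 at 1.84 Å at the transition state.

The bond orders say how far each bond has changed: C1-O4 stands at 79% of its change in bond order, and C8-O9 stands at 30% of its change in bond order. The forecast that C1-O4 would be the less broken of the two does not hold. For the forming bond, C1-O9 stands at 39% of its change in bond order. Over all of them, the three forming and breaking bonds have made 49% of their change in bond order on average. As to where the saddle point lies, the blind forecast that the transition state would be late does not hold: the saddle point is central.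

Now the energies. The balance between the two sides is a reaction energy of 5.2 kcal/mol. For the back reaction the data set has a reverse barrier above the separate products that comes to 41.7 kcal/mol. In the forward direction the calculation finds a 46.9 kcal/mol barrier above the reactant. For that height, the blind forecast of 45.0 kcal/mol for the barrier lies 1.9 kcal/mol under the calculated value and counts as a hit.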